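Reading `C[C:4](=[O:7])[N:6](c1cccnc1)[Si:2](C)(C)C>>C/[C:4]([O:7][Si:2](C)(C)C)=[N:6]\c1cccnc1` from the left, the reacting atoms carry these groups. N6 is an amide nitrogen with three substituents: the carbonyl carbon C4, a pyridine ring bonded through the ring carbon next but one to the ring nitrogen, and Si2. Si2 bears three methyl groups besides N6, which makes it a trimethylsilyl group. C4 bears a methyl group and the carbonyl oxygen O7, and O7 has no other neighbour. The reactant is an acetamide whose nitrogen carries a trimethylsilyl group and a pyridine ring.

The step drawn here, read from left to right, is a 1,3-shift of a silyl group from nitrogen to oxygen.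

Four bonds change between the labelled atoms. Si2-O7 forms and Si2-N6 breaks, and Si2 keeps its three methyl groups. N6-C4 rises to a double bond and C4-O7 drops to a single bond. The methyl group on C4 and the pyridine ring on N6 stay where they are drawn, and the ring nitrogen has no bond that changes. Neither side carries a formal charge.

The product, `C/[C:4](=[N:6]\c1cccnc1)[O:7][Si:2](C)(C)C`, is a silyl imidate. New in it are the single bond from O7 to the trimethylsilyl group and the double bond from C4 to N6. C4 now bears the methyl group, O7 and N6, while N6 bears C4 and the pyridine ring. As drawn, the methyl group on C4 and the pyridine ring on N6 lie on the same side of that double bond.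

On geometries from B3LYP-D3(BJ)/def2-SVP throughout: electronic energies in the gas phase, with barriers from the reactant at its lowest located minimum. The barrier of this step: 17.3 kcal/mol at B3LYP-D3(BJ)/def2-SVP; 15.7 kcal/mol at ωB97M-V/def2-TZVP; the move, -1.6 kcal/mol. For that change the class's median is -2.1 kcal/mol over 92 steps computed alike; eight of ten lie between -3.6 kcal/mol and -1.5 kcal/mol; this step lies inside that span. In eight of ten or more of these steps the class's median, added to the barrier at B3LYP-D3(BJ)/def2-SVP, gave the barrier at ωB97M-V/def2-TZVP to within 1.5 kcal/mol: on a next step of the class computed alike allow for that much. This step's own sum, 15.2 kcal/mol, misses its barrier at ωB97M-V/def2-TZVP by 0.5 kcal/mol: within the allowance; taken as it is, the barrier at B3LYP-D3(BJ)/def2-SVP misses that at ωB97M-V/def2-TZVP by 1.6 kcal/mol; this step is itself among the 92 steps counted.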